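Two bonds form and one breaks in `CC(C)OC[C:8]#[CH:5].C[S:3][OH:4]>>CC(C)OC/[CH:8]=[CH:5]/[S@@:3](C)=[O:4]`: C8-H4 and C5-S3 are the new bonds, and O4-H4 is lost. The step drawn here, read from left to right, is a syn addition of a sulfenic acid to an alkyne over five centres, giving the vinyl sulfoxide.

What does the drawing say about each atom? H4 starts on O4 and ends on C8, the inner alkyne carbon, which bears the isopropoxymethyl group. S3 keeps its methyl group and O4 and takes on C5, the terminal carbon, which keeps its own hydrogen. C8-C5 is drawn triple on the left and double on the right, and S3-O4 goes from single to double.

How high is the pass between these two ends? Barriers are counted from the separated molecules; unless something else is named they are given in electronic energy, in the gas phase, at ωB97M-V/def2-TZVP//B3LYP-D3(BJ)/def2-SVP. The calculation arrives at a barrier in electronic energy above the separated molecules at ωB97M-V/def2-TZVP//B3LYP-D3(BJ)/def2-SVP in the gas phase that comes to 13.6 kcal/mol.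

Is that the only number this saddle point can carry? The alkyne and the sulfenic acid also form a complex at the reactant end of the path, and that minimum is a second starting point for the count. Seen from there, the same saddle point has a barrier in electronic energy above the complex of the two partners at ωB97M-V/def2-TZVP//B3LYP-D3(BJ)/def2-SVP in the gas phase that comes to 22.3 kcal/mol.

How far apart do the two starting points lie at the level of the geometries themselves? Counted from the complex of the two partners the barrier in electronic energy at B3LYP-D3(BJ)/def2-SVP in the gas phase is 14.2 kcal/mol higher than counted from the separated molecules. The depth of the complex is no sharp number here: in a double-zeta basis close partners borrow each other's basis functions, and that lowers both the complex and the transition state by a few kcal/mol against the separated molecules.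

What happens to the number when the structures stay as they are and only the method for the energy changes? In the calculation, with the saddle point and the minima on both sides kept as optimised at B3LYP-D3(BJ)/def2-SVP, the barrier in electronic energy above the separated molecules in the gas phase comes to 7.5 kcal/mol at B3LYP-D3(BJ)/def2-SVP, 8.1 kcal/mol at B3LYP-D3(BJ)/6-31G(d), 9.9 kcal/mol at B3LYP-D3(BJ)/def2-TZVP, 14.1 kcal/mol at M06-2X/def2-TZVP and 13.6 kcal/mol at ωB97M-V/def2-TZVP.

How does each of these stand against the geometry's own level? Taking the basis sets of the same functional in turn, set against B3LYP-D3(BJ)/def2-SVP, B3LYP-D3(BJ)/6-31G(d)//B3LYP-D3(BJ)/def2-SVP moves the barrier, counted from the separated molecules, by 0.6 kcal/mol, which counts as about the same, both in electronic energy in the gas phase. Then, set against B3LYP-D3(BJ)/def2-SVP, B3LYP-D3(BJ)/def2-TZVP//B3LYP-D3(BJ)/def2-SVP raises the barrier, counted from the separated molecules, by 2.4 kcal/mol, both in electronic energy in the gas phase. With the change of functional, set against B3LYP-D3(BJ)/def2-SVP, M06-2X/def2-TZVP//B3LYP-D3(BJ)/def2-SVP raises the barrier, counted from the separated molecules, by 6.6 kcal/mol, both in electronic energy in the gas phase.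

Where does the step lead? With the former H4 on C8 and S3 on C5, the path reaches the vinyl sulfoxide `CC(C)OC/C=C/[S@@](C)=O`. The step has a reaction energy in electronic energy between the minima at the two ends of the path at ωB97M-V/def2-TZVP//B3LYP-D3(BJ)/def2-SVP in the gas phase that comes to -22.1 kcal/mol. The path has a reaction energy in electronic energy between the minima at the two ends of the path at B3LYP-D3(BJ)/def2-SVP in the gas phase that comes to -12.5 kcal/mol.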